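`NC[N:4]=[C:8]=O.O=[CH2:1]`

The bonds change in a ring of four atoms, C8, C1, H1 and N4, and this ring is common to all four members. One reactant is formaldehyde, `O=[CH2:1]`, which brings C1 and H1. The other is an isocyanate, in the aminomethyl member `NC[N:4]=[C:8]=O`, which brings N4 and C8. Setting reactants and product side by side in `NC[N:4]=[C:8]=O.O=[CH2:1]>>NC[NH:4][C:8](=O)[CH:1]=O` gives the list of changes. C8-C1 forms, N4-H1 forms, and C1-H1 breaks. N4-C8, drawn double in the isocyanate, drops to a single bond in the product. The product is one molecule, `NC[NH:4][C:8](=O)[CH:1]=O`, in which an amide nitrogen bears H1 and the former isocyanate carbon bears a formyl group.

What differs from member to member is the group on N4, one of the four ring atoms. It is bonded directly to the atom that takes up H1, and it stands two bonds from C8. Formaldehyde is the same throughout. In `NC[N:4]=[C:8]=O` the atom attached to N4 is a methylene carbon that carries an amino group. In the isopropyl member, `CC(C)[N:4]=[C:8]=O`, it is a carbon with two methyl groups and one hydrogen. These two members share a saturated carbon next to N4. In the 1-iminoethyl member, `[H]/N=C(/C)[N:4]=[C:8]=O`, the carbon next to N4 is doubly bonded to an imine nitrogen and carries a methyl group. In the acetyl member, `CC(=O)[N:4]=[C:8]=O`, the same carbon is doubly bonded to oxygen. These two members share an unsaturated carbon next to N4, with a double bond to a heteroatom placed beside the N4-C8 double bond of the isocyanate. As drawn, the series falls into two pairs.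

How high is the saddle point in each member? For the energies one convention applies throughout: barriers are counted from the separate reactants, each as the data set optimised it on its own; unless something else is named they are given in electronic energy, in the gas phase, at B3LYP-D3/TZVP. The energies are the RGD1 data set's own, at B3LYP-D3/TZVP; the set assigned each saddle point to its reaction with a trained classifier and reports no path followed from any of them at a DFT level; bond orders and charges are ours, at B3LYP-D3(BJ)/def2-SVP on the data set's geometries. Between the members with an amino-substituted methylene and with an imine carbon on N4, the barrier in electronic energy at B3LYP-D3/TZVP in the gas phase (above the separate reactants, each as the data set optimised it on its own) for the 1-iminoethyl member, 67.9 kcal/mol, is higher than that for the aminomethyl member, 64.6 kcal/mol. Exchanging the imine nitrogen for oxygen gives the next comparison: the barrier in electronic energy at B3LYP-D3/TZVP in the gas phase (above the separate reactants, each as the data set optimised it on its own) for the acetyl member, 70.1 kcal/mol, is higher than that for the 1-iminoethyl member, 67.9 kcal/mol. For the remaining pair, the barrier in electronic energy at B3LYP-D3/TZVP in the gas phase (above the separate reactants, each as the data set optimised it on its own) for the isopropyl member, 66.9 kcal/mol, is lower than that for the acetyl member, 70.1 kcal/mol. Over the four members the computed values span a range of 5.5 kcal/mol between the smallest and the largest value of the barrier in electronic energy at B3LYP-D3/TZVP in the gas phase (above the separate reactants, each as the data set optimised it on its own) in the series.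

Do the reaction energies differ as the group on N4 changes? The calculation finds a reaction energy for the aminomethyl member of -21.3 kcal/mol in electronic energy at B3LYP-D3/TZVP in the gas phase (between the molecules of the two sides, each as the data set optimised it on its own). Beside it stands a reaction energy for the 1-iminoethyl member of -20.9 kcal/mol in electronic energy at B3LYP-D3/TZVP in the gas phase (between the molecules of the two sides, each as the data set optimised it on its own). The member with the carbonyl group on N4 has a reaction energy for the acetyl member of -20.5 kcal/mol in electronic energy at B3LYP-D3/TZVP in the gas phase (between the molecules of the two sides, each as the data set optimised it on its own). The optimised structures give a reaction energy for the isopropyl member of -20.1 kcal/mol in electronic energy at B3LYP-D3/TZVP in the gas phase (between the molecules of the two sides, each as the data set optimised it on its own).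

How far have the bonds of the ring changed at the saddle point? A measure is needed for that: by bond order is meant the Wiberg bond order in the IAO basis, at B3LYP-D3(BJ)/def2-SVP on the data set's geometries. On where the saddle point lies between the two sides, the transition state is central in all four members. Within the ring of each member the breaking bond to hydrogen can be set against the new carbon-carbon bond. For the two members with a saturated carbon on N4, C1-H1 is further along than C8-C1 at the transition state of the aminomethyl member, and at the transition state of the isopropyl member, C8-C1 is less advanced than C1-H1. For the two with an unsaturated carbon there, C1-H1 is further along than C8-C1 at the transition state of the 1-iminoethyl member, and C1-H1 is further along than C8-C1 at the transition state of the acetyl member. In these two members the two bonds to H1 can also be compared: at the transition state of the 1-iminoethyl member, N4-H1 is less advanced than C1-H1, and at the transition state of the acetyl member, C1-H1 is further along than N4-H1.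

How evenly do the bonds change in each ring? The bond orders yield a synchronicity of 0.81 at the transition state of the aminomethyl member and a synchronicity of 0.82 at the transition state of the isopropyl member. For the other pair they yield a synchronicity of 0.83 at the transition state of the 1-iminoethyl member and a synchronicity of 0.82 at the transition state of the acetyl member.

The position of H1 between its two neighbours is read from two distances. The aminomethyl saddle point has N4-H1 at 1.29 Å at the transition state of the aminomethyl member and C1-H1 at 1.47 Å. In the acetyl saddle point the same hydrogen is found with N4-H1 at 1.32 Å at the transition state of the acetyl member and C1-H1 at 1.45 Å.

The remaining side of the ring is the new carbon-carbon bond, the one that joins the two reactants. How long is it at the saddle point in the four members? The optimised geometries give, in rising order of the length of C8-C1 at the transition state: the 1-iminoethyl member, 2.06 Å, and the acetyl member, 2.07 Å, about the same; the isopropyl member, 2.11 Å, and the aminomethyl member, 2.12 Å, about the same. Does the C8-C1 distance at the transition state go along with the barrier?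

Among the four members, in every pair that differs in both, the lower barrier in electronic energy at B3LYP-D3/TZVP in the gas phase goes with the longer C8-C1 distance at the transition state; in two further pairs the barrier differs though that distance does not.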